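The step reads `CC[C@@]1(C2=CCc3ccccc32)Cc2ccccc2[C:3]1=[O:6].[RuH2:4]<-1<-2(<-[C-]#[O+])<-[P](C)(C)CC[NH:5]1CC[P]2(C)C>>CC[C@@]1(C2=CCc3ccccc32)Cc2ccccc2[C@H:3]1[O-:6].[RuH+:4]<-1<-2(<-[P](C)(C)CC[NH:5]1CC[P]2(C)C)<-[C-]#[O+]`. By the drawing, C3-H4 forms while Ru4-H4 breaks. What happens here is the shift of a hydride from a pincer complex of ruthenium to a carbonyl group, as far as the ion pair. At the start the two drawn molecules form one complex. A neural network potential named OrbMol v2 provided energies and geometries. The ligands of Ru4 at the start include carbon monoxide and an amine pincer with two dimethylphosphino arms. Ru4 carries a second hydride besides H4, and the amine nitrogen N5 of the pincer carries H5. The carbonyl carbon C3 lies in a five-membered ring fused to a benzene ring, and it is bonded to that benzene ring and to a quaternary carbon bearing an ethyl group and a second fused ring system. In the product form O6 carries the negative charge, and Ru4 is a cation that keeps its second hydride.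

The forecaster was given the drawing, the kind of step, the method and a note on the starting form, but no number. The forecaster reasoned that the two electron-rich phosphine arms and the amine made H4 quite hydridic, and it judged that the carbon monoxide, though it withdrew some density, helped the metal tolerate the loss of hydride. It noted that conjugation slightly reduced the electrophilicity of the aryl ketone, and that the quaternary neighbour of C3, with its ethyl and bulky fused-ring groups, crowded the approach. It expected only a moderate penalty from this crowding, reasoning that the small methyl groups on phosphorus limited the clash with the metal fragment. It expected H5 to hydrogen-bond to O6 throughout, polarising the carbonyl at the saddle point and holding the developing alkoxide beside the cationic metal. It judged charge separation costly in the gas phase, yet reasoned that the hydrogen bond, the electrostatic attraction and perhaps a new contact between oxygen and the open metal site kept the pair tight, leaving the step mildly uphill rather than strongly so. It took the start to be a hydrogen-bonded complex already, and it therefore treated the barrier as a true intrinsic one. From the uphill step it inferred a somewhat late saddle point, with H4 shared, C3-H4 still long and Ru4-H4 moderately stretched.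

OrbMol v2 approximates ωB97M-V/def2-TZVPD, and a small network taught at this level on like steps corrected the electronic energies. Electronic energies contain no zero-point energy, while a hydrogen moves in this step. Gas-phase electronic energy is meant, measured from the first minimum. The reactant form faces an activation barrier of 8.8 kcal/mol. A single arrangement and conformer of the partners was followed, and a lower one is not ruled out. The guess for the barrier, 11.0 kcal/mol, ended up 2.2 kcal/mol too high. The second minimum sits 6.1 kcal/mol above the first, and the product form faces a return barrier of 2.7 kcal/mol. The guess of 4.0 kcal/mol for end minus start came out 2.1 kcal/mol too low. In one direction, forward or back, the barrier lies near the method's error.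

The geometry follows, starting with the bonds in motion. At the saddle point C3-H4 reads 1.59 Å, and at the transition state Ru4-H4 comes to 1.80 Å. The guess of 1.60 Å for C3-H4 at the transition state lay 0.01 Å too long, and for Ru4-H4 in the transition structure the guess was 1.82 Å, 0.02 Å too long. The surroundings of the moving hydride and of the carbonyl complete the picture. At the transition state the angle Ru4-H4-C3 comes to 147°, and at the saddle point Ru4-N5 measures 2.18 Å. O6-C3 is 1.25 Å at the transition state. O6···H5 is 1.85 Å in the transition structure, and the angle N5-H5-O6 is 153° at the saddle. At the transition state N5-H5 measures 1.03 Å. H5 stays on N5, and at the end it holds O6 in an ion pair, and its own move was not followed. The drawing leaves it out, but at the end H4 is still held by Ru4 as well. Bond lengths at the start and the end are left out, as too few were checked. This is one step of the cycle, from a complex treated as already formed.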